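`FC(F)(F)[C:8]([CH:5]=[CH2:9])=[CH2:3].Fc1ccc(C[CH:4]=[O:7])cc1`

Let me start with what stays put. Both reactions use the same aldehyde, `Fc1ccc(C[CH:4]=[O:7])cc1`, and the same four-carbon diene frame: C3, C8, C5 and C9. Here is the trifluoromethyl case as drawn: `FC(F)(F)[C:8]([CH:5]=[CH2:9])=[CH2:3].Fc1ccc(C[CH:4]=[O:7])cc1>>Fc1ccc(C[C@@H:4]2[CH2:9][CH:5]=[C:8](C(F)(F)F)[CH2:3][O:7]2)cc1`. The bromo case differs in one group, with the diene `Br[C:8]([CH:5]=[CH2:9])=[CH2:3]`.

I read the drawing. Two bonds form: C9-C4 and C3-O7. The aldehyde carbon C4 joins the end carbon C9, the aldehyde oxygen O7 joins the other end carbon C3, and a ring of six atoms closes. C5-C8 rises to a double bond. C9-C5 and C8-C3 drop to single bonds. C4-O7 drops to a single bond.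

Now the one change. It sits on C8, which carries a bromine in one member and a trifluoromethyl group in the other. C8 stands on neither forming bond. It is next to C3, an atom that gains a bond, and two bonds away from C9, the atom that gains the other.

What does the swap do? How high is each barrier? Does C3-O7, the new bond beside the group, look different at the transition state? And C9-C4?

Barriers come next. Unless something else is named, an energy here is an electronic energy at ωB97M-V/def2-TZVP on geometries from B3LYP-D3(BJ)/def2-SVP in the gas phase and a barrier is counted from the separated molecules. On the swap itself, from the bromo member to the trifluoromethyl member the barrier in electronic energy above the separated molecules at ωB97M-V/def2-TZVP//B3LYP-D3(BJ)/def2-SVP in the gas phase goes down by 3.3 kcal/mol, from 25.0 kcal/mol to 21.7 kcal/mol.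

Now each transition state, one bond at a time. The group stands next to C3. The bond to ask about is C3-O7. How long is it in each member? C3-O7 at the transition state of the trifluoromethyl member, 1.96 Å, is shorter than that bond at the transition state of the bromo member, 2.03 Å. I note that and move on.

Next, the other new bond. Bond orders are Wiberg bond orders in the IAO basis, at B3LYP-D3(BJ)/def2-SVP. On C9-C4, the two members are about the same in the C9-C4 distance and the mean share of their change in bond order that the two forming bonds have made, all at the transition state. I leave that as it stands and turn to what differs.

How evenly do the two new bonds change? The synchronicity at the transition state of the trifluoromethyl member, 0.96, is larger than that at the transition state of the bromo member, 0.87. Where does each saddle point stand along the path? The transition state is central in both members. Where does the step end? The reaction energy in electronic energy between the separate, relaxed molecules of the two sides at ωB97M-V/def2-TZVP//B3LYP-D3(BJ)/def2-SVP in the gas phase for the trifluoromethyl member, -31.0 kcal/mol, is lower than that for the bromo member, -29.6 kcal/mol.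

Back to the barrier for one check. The barrier in electronic energy above the separated molecules at B3LYP-D3(BJ)/def2-SVP in the gas phase for the trifluoromethyl member, 15.2 kcal/mol, is lower than that for the bromo member, 17.8 kcal/mol.

And the C3-O7 distance at the transition state, beside the barrier?

In this pair the lower barrier in electronic energy above the separated molecules at ωB97M-V/def2-TZVP//B3LYP-D3(BJ)/def2-SVP in the gas phase goes with the shorter C3-O7 distance at the transition state.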